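A: The bonds to make and break, in `C[C:1](C)(c1ccc(Br)cc1)[C:3](=[O:7])[N-:4][Cl:2]>>C[C:1](C)(c1ccc(Br)cc1)[N:4]=[C:3]=[O:7].[Cl-:2]`: C1-N4 forms, C1-C3 breaks, N4-Cl2 breaks.

A: As drawn, from left to right, this step is a Hofmann rearrangement of an N-haloamide anion to an isocyanate and a halide ion.

B: Read the atoms for me. What travels?

A: C1 carries two methyl groups and the bromophenyl ring, and in the reactant it is bonded to the carbonyl carbon C3. N4 bears the formal negative charge and the halogen. In the product C1 is bonded to N4, C3 has only N4 and O7 as neighbours, and C3-N4 rises to a double bond. The halogen leaves as the halide ion and takes the charge with it.

B: Then the open questions are these. How high is the saddle point above `CC(C)(C(=O)[N-]Cl)c1ccc(Br)cc1`? And what do we mean by "the barrier", when one saddle point can be quoted as several numbers?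

A: A convention comes ahead of any number. The level is ωB97M-V/def2-TZVP//B3LYP-D3(BJ)/ma-def2-SVP (with p functions on hydrogen) in a conductor-like polarizable continuum model of water, the energies are given in electronic energy and a barrier is counted from the reactant at its lowest located minimum, unless something else is named; the geometries were optimised in that medium too.

B: On that footing, what does the climb come to?

A: The calculation gives a barrier of 22.6 kcal/mol above the reactant at its lowest located minimum, in electronic energy at ωB97M-V/def2-TZVP//B3LYP-D3(BJ)/ma-def2-SVP (with p functions on hydrogen) in a conductor-like polarizable continuum model of water.

B: That is one number for one saddle point. Keep the geometries and change the level: what then?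

A: With the saddle point and the minima on both sides kept as optimised at B3LYP-D3(BJ)/ma-def2-SVP (with p functions on hydrogen), the barrier in electronic energy above the reactant at its lowest located minimum in a conductor-like polarizable continuum model of water comes to 13.8 kcal/mol at B3LYP-D3(BJ)/ma-def2-SVP (with p functions on hydrogen), 15.0 kcal/mol at B3LYP-D3(BJ)/def2-TZVP, 19.5 kcal/mol at PBE0-D3(BJ)/def2-TZVP and 22.6 kcal/mol at ωB97M-V/def2-TZVP.

B: All of those belong to a single medium. What does the medium do to the barrier on those same geometries?

A: Take the level of the geometries themselves. Going from the gas phase to a conductor-like polarizable continuum model of dichloromethane at B3LYP-D3(BJ)/ma-def2-SVP (with p functions on hydrogen), both on the geometries optimised in a conductor-like polarizable continuum model of water, in electronic energy, lowers the barrier, counted from the reactant at its lowest located minimum, by 4.2 kcal/mol.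

B: And the next medium?

A: Going from the gas phase to a conductor-like polarizable continuum model of acetonitrile at B3LYP-D3(BJ)/ma-def2-SVP (with p functions on hydrogen), both on the geometries optimised in a conductor-like polarizable continuum model of water, in electronic energy, lowers the barrier, counted from the reactant at its lowest located minimum, by 4.9 kcal/mol.

B: The last one?

A: Going from the gas phase to a conductor-like polarizable continuum model of water at B3LYP-D3(BJ)/ma-def2-SVP (with p functions on hydrogen), both on the geometries optimised in a conductor-like polarizable continuum model of water, in electronic energy, lowers the barrier, counted from the reactant at its lowest located minimum, by 5.1 kcal/mol.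

B: Where does the step lead, once past the saddle point?

A: The step has a reaction energy that comes to -41.7 kcal/mol between the minima at the two ends of the path, in electronic energy at ωB97M-V/def2-TZVP//B3LYP-D3(BJ)/ma-def2-SVP (with p functions on hydrogen) in a conductor-like polarizable continuum model of water. The same path has a reaction energy that comes to -49.2 kcal/mol between the minima at the two ends of the path, in electronic energy at B3LYP-D3(BJ)/ma-def2-SVP (with p functions on hydrogen) in a conductor-like polarizable continuum model of water.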